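`CC[C:2](=[O:4])/[CH:7]=[C:8](/C)[O:5][SiH:3](C)C`

The bonds to make and to break, O4-Si3 and O5-Si3, stand in this reaction: `CC[C:2](=[O:4])/[CH:7]=[C:8](/C)[O:5][SiH:3](C)C>>CC/[C:2]([O:4][SiH:3](C)C)=[CH:7]/[C:8](C)=[O:5]`

The step drawn here, read from left to right, is a 1,5-shift of a silyl group between the two oxygens of a silyl enol ether of a 1,3-dicarbonyl compound.

What is the reactant? Its skeleton is a chain of six carbons, with oxygen on two of them, C2 and C8. C2 is a ketone carbon: it carries an ethyl group and a double bond to O4. C7 bears one hydrogen and is joined to C2 by a single bond and to C8 by a double bond. C8 carries a methyl group and O5, and O5 is bonded to Si3. Si3 bears one hydrogen and two methyl groups. As drawn, C2 and O5 stand on the same side of the C7-C8 double bond.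

Which oxygen holds the silicon? In the reactant Si3 is bonded to O5, and in the product to O4. O4-Si3 forms and O5-Si3 breaks. The two oxygens are the ends of a chain of five atoms: O4, C2, C7, C8, O5.

What happens along that chain? C2-C7 rises to a double bond and C7-C8 drops to a single bond. C8-O5 rises to a double bond and O4-C2 drops to a single bond.

What stays as it was? The ethyl group stays on C2, the methyl group on C8 and the hydrogen on C7. Si3 keeps its hydrogen and both methyl groups. Reactant and product are isomers.

What is new in the product? The silyl enol ether now stands at the ethyl end of the chain and the ketone at the methyl end. As drawn, O4 and C8 stand on the same side of the new C2-C7 double bond.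

Both barriers count from the reactant at its lowest located minimum, at B3LYP-D3(BJ)/def2-SVP, with geometries and harmonic frequencies of that level, as an ideal gas at 298.15 K and 1 atm; in this class one molecule passes through the saddle point.

From electronic to Gibbs free energy a barrier adds three changes: zero-point energy, thermal enthalpy, and entropy times minus the temperature.

The barrier goes from 7.4 kcal/mol in electronic energy to 9.9 kcal/mol in free energy: by +2.5 kcal/mol.

The entropy term alone comes to +3.1 kcal/mol: a single molecule keeps its translation and nearly all its rotation on the way to the saddle point.

Over 106 counted reactions of the class: a median of +1.2 kcal/mol, +0.4 kcal/mol to +2.2 kcal/mol for four in five; here it lies over that range.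

A margin of 1.0 kcal/mol around the electronic barrier plus 1.2 kcal/mol took in at least four in five of these reactions: keep it for a further reaction.

This reaction's own sum, 8.6 kcal/mol, misses the computed 9.9 kcal/mol by 1.3 kcal/mol: outside the margin.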